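`C[N-:1][N+:2]#[C:5]c1ccc([N+](=O)[O-])cc1.[CH:4]#[CH:3]>>C[n:1]1[n:2][c:5](-c2ccc([N+](=O)[O-])cc2)[cH:4][cH:3]1`

`C[N-:1][N+:2]#[C:5]C(F)(F)F.[CH:4]#[CH:3]>>C[n:1]1[n:2][c:5](C(F)(F)F)[cH:4][cH:3]1`

One class holds both reactions shown: taken from left to right as drawn, either one is a 1,3-dipolar cycloaddition of a nitrile imine to an alkyne.

Both reactions use the same partner and build the same ring, so a chemist can read them as one job with two substrates. On the left-hand side of the 4-nitrophenyl member and of the trifluoromethyl member stands acetylene, with C3 and C4 joined by a triple bond. Beside it stands a nitrile imine, a chain that runs from C5 through N2 to N1, with a methyl group on N1. In that chain, C5-N2 is drawn as a triple bond, N2 carries a positive formal charge and N1 a negative one.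

On the right-hand side of each reaction stands a single molecule, a pyrazole, whose five-membered ring is made up of N1, N2, C5, C4 and C3. Two bonds form, C5-C4 and N1-C3, and neither exists on the left-hand side. Drawn with alternating bonds, the ring has C5-N2 and C4-C3 as double bonds, so each of these two has lost one bond of its triple bond. The formal charges on N1 and N2 are gone.

The one group that is changed sits directly on C5, an atom whose bonds change, and it stays there on both sides. In the 4-nitrophenyl member it is a benzene ring joined to C5, with the nitro group at the para position of that ring. In the trifluoromethyl member it is a carbon joined to C5 and bearing three fluorine atoms.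

A difference of 1.0 kcal/mol or less is too close to call; above that, the lower reaction energy is the more negative or less positive one; the four reaction energies are electronic energies, computed for the gas phase; structures are not part of the comparison: reactants and products are those optimised at B3LYP-D3(BJ)/def2-SVP for both levels; a reaction energy is, for both members, the difference between the separate, relaxed molecules of the two sides, left-hand side subtracted from right-hand side.

At B3LYP-D3(BJ)/def2-SVP, -116.0 kcal/mol is computed as the reaction energy of the 4-nitrophenyl member, -119.0 kcal/mol as that of the trifluoromethyl member; the two differ by 3.0 kcal/mol, with the trifluoromethyl member the lower.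

Taken at ωB97M-V/def2-TZVP, the reaction energy is -119.2 kcal/mol in the 4-nitrophenyl member's case and -119.7 kcal/mol in the trifluoromethyl member's, 0.5 kcal/mol from each other: no lower member is named.

On paper, the trifluoromethyl member's reaction forwards and the 4-nitrophenyl member's backwards add up to an exchange, whose energy is the trifluoromethyl member's reaction energy less the 4-nitrophenyl member's.

On going from B3LYP-D3(BJ)/def2-SVP to ωB97M-V/def2-TZVP the reaction energy of the 4-nitrophenyl member shifts by -3.2 kcal/mol, the one of the trifluoromethyl member by -0.7 kcal/mol; with its sign, the difference is -3.0 kcal/mol before and -0.5 kcal/mol after the change, 2.5 kcal/mol apart.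

The count for this class covers 190 pairs built from 199 reactions: the median shift of a reaction energy is 2.0 kcal/mol in size, the median change of a difference 0.4 kcal/mol; eight in ten differences change by 1.1 kcal/mol or less; for the 136 pairs that can be ranked at B3LYP-D3(BJ)/def2-SVP, the ranking at ωB97M-V/def2-TZVP is the same in 126, reversed in none and too close to call in 10; this pair is one of the pairs counted for the class.

In the case of one more pair from this class, no correction is applied: the difference at B3LYP-D3(BJ)/def2-SVP is taken over at ωB97M-V/def2-TZVP, and eight times out of ten that misses by 1.1 kcal/mol or less; in 126 of the 136 ranked pairs the lower member stays the same; single reaction energies are shifted at least twice as much, 2.0 kcal/mol against 0.4 kcal/mol in the median; agreement between the two settings is counted; the accuracy of either level is a separate matter.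

In this pair the difference changes by 2.5 kcal/mol, outside the rule's 1.1 kcal/mol; the ranking that can be given at B3LYP-D3(BJ)/def2-SVP, with the trifluoromethyl member lower, is too close to call at ωB97M-V/def2-TZVP.

How often such an estimate holds was counted on some computed cases of the class; for further cases it may hold less often.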